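`[Cl:1][C:8][Cl:2].C[SiH3:5]`

Two chlorine atoms, Cl1 and Cl2, sit on C8, and no other group stands on that carbon. Si5 carries a methyl group, two hydrogens and H5.

The step as drawn is `[Cl:1][C:8][Cl:2].C[SiH3:5]>>C[SiH2:5][C@@H:8]([Cl:1])[Cl:2]`. Two bonds form, C8-Si5 and C8-H5, and one breaks, Si5-H5.

The step drawn here, read from left to right, is an insertion of a singlet carbene into the Si-H bond of a hydrosilane.

From these structures one would expect C8 to offer a filled lone pair and an empty orbital. The forecaster reasoned that the empty orbital would make the first contact with H5, the hydridic end of the silicon-hydrogen bond. The forecaster pictured the lone pair on C8 then swinging in toward Si5. It expected C8-H5 to change before Si5-H5, with H5 leaving silicon only after the barrier.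

The forecaster argued that the step should be strongly exothermic because strong new bonds would replace a weak silicon-hydrogen bond and a free carbene. It concluded that the transition state should lie early. An early transition state should also mean a low barrier. The forecaster reasoned that donation from the chlorine lone pairs would tame C8 and keep the barrier above that of an unsubstituted carbene. It expected one continuous stage through a single transition state, with no intermediate plateau.

For the calculation, energies are given in electronic energy at B3LYP-D3(BJ)/def2-SVP in the gas phase, unless something else is named, and a barrier is counted from the complex of the two partners. Throughout, bond orders are Wiberg bond orders in the IAO basis.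

How many stages does the path have? The blind forecast that the path would run in one stage holds: the path runs in one stage.

The bonds to watch are C8-Si5, C8-H5 and Si5-H5, and in the calculation at 51% of the stretch of the path in which the bonds change the electronic energy at B3LYP-D3(BJ)/def2-SVP in the gas phase is 4.0 kcal/mol above the complex of the two partners, with C8-Si5 at 2.33 Å (bond order 0.32), C8-H5 at 1.97 Å (0.21), Si5-H5 at 1.53 Å (0.72).

Where does the transition state lie? The transition state lies at 55% of the stretch of the path in which the bonds change.

How high is that saddle point? The calculation gives a barrier in electronic energy above the complex of the two partners at ωB97M-V/def2-TZVP//B3LYP-D3(BJ)/def2-SVP in the gas phase that comes to 5.5 kcal/mol. Beside it stands a barrier in electronic energy above the complex of the two partners at B3LYP-D3(BJ)/def2-SVP in the gas phase that comes to 4.1 kcal/mol. The blind forecast of 6.0 kcal/mol for the barrier in electronic energy above the complex of the two partners at B3LYP-D3(BJ)/def2-SVP in the gas phase came out 1.9 kcal/mol too high, which counts as a hit.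

Do C8-H5 and Si5-H5 change one after the other? The blind forecast that C8-H5 would change before Si5-H5 along the path stays open: the calculation does not settle it. Si5-H5 and C8-H5 are about equally far along at the transition state. For these two bonds, C8-H5 reaches half of its change at 67% of the stretch of the path in which the bonds change, and Si5-H5 reaches half of its change at 67% of that stretch. For the third bond, C8-Si5 reaches half of its change at 65% of that stretch.

And the position of the transition state by bond order? The blind forecast that the transition state would be early holds: the three forming and breaking bonds have made 31% of their change in bond order at the transition state, on average: by that measure (under 40% early, over 60% late) it is early; where it lies on the way, in per cent of the stretch, is another measure.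

Then, for C8-Si5, C8-H5 and Si5-H5, at 98% of the stretch of the path in which the bonds change the electronic energy at B3LYP-D3(BJ)/def2-SVP in the gas phase is 35.4 kcal/mol below the complex of the two partners, with C8-Si5 at 2.01 Å (bond order 0.77), C8-H5 at 1.11 Å (0.91), Si5-H5 at 2.06 Å (0.04).

At 98% of that stretch the path is not yet at its end: the energy there lies 42.0 kcal/mol above the minimum at the product end of the path. The step has a reaction energy of -77.4 kcal/mol in electronic energy between the minima at the two ends of the path at B3LYP-D3(BJ)/def2-SVP in the gas phase.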